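On seeing the structures, the forecaster thought of one molecule with a reactive unit at each end of a short chain. The step is drawn as `C1CC1/[C:5](=[CH:1]\COC[CH:8]=[CH2:2])[CH:3]=[CH2:4]>>C1CC1[C:5]1=[CH:3][CH2:4][CH2:2][C@H:8]2COC[C@H:1]21`. As drawn, from left to right, this step is an intramolecular Diels-Alder reaction. The diene runs from C4 through C3 and C5 to C1 and bears a cyclopropyl group on C5. The partner is the terminal vinyl group made up of C8 and C2, and a tether of two methylene groups and one oxygen links C1 to C8. Two bonds form, C1-C8 and C4-C2. C5-C3 rises to a double bond, while C1-C5, C3-C4 and C8-C2 each drop to a single bond. The product carries a six-membered carbocycle fused to a five-membered ring that holds the oxygen.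

The forecaster reasoned that nothing would activate the vinyl group. It argued that the barrier would be set by the loss of conjugation in the diene and by the cost of bending the short tether. The lowest reactant minimum was expected to be an extended diene, and the forecaster reasoned that the cost of reaching the folded form would add to the intrinsic barrier. The cyclopropyl group was expected to lower the barrier slightly. From these costs the forecaster inferred a value for the barrier.

The forecaster also expected the two forming bonds to be unequal. It reasoned that the tether would keep C1 and C8 close, and that C1-C8 would therefore be the more advanced bond. C4-C2 was expected to be the longer bond, since its atoms would be free to lag. Both bonds should still be well beyond their final lengths, and the forecaster judged the transition state to be central.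

For the energies that now enter, the level is ωB97M-V/def2-TZVP//B3LYP-D3(BJ)/def2-SVP in the gas phase, the energies are given in electronic energy and a barrier is counted from the reactant at its lowest located minimum, unless something else is named. For the step as a whole the computed figure is a -43.2 kcal/mol reaction energy in electronic energy between the reactant and the product, each at its lowest located minimum at ωB97M-V/def2-TZVP//B3LYP-D3(BJ)/def2-SVP in the gas phase. The calculation gives a barrier of 24.8 kcal/mol in electronic energy above the reactant at its lowest located minimum at ωB97M-V/def2-TZVP//B3LYP-D3(BJ)/def2-SVP in the gas phase. The blind forecast of 27.0 kcal/mol for the barrier in electronic energy above the reactant at its lowest located minimum at ωB97M-V/def2-TZVP//B3LYP-D3(BJ)/def2-SVP in the gas phase was 2.2 kcal/mol too high.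

The geometry of the saddle point comes next. The optimised structure has C1-C8 at 2.24 Å at the transition state. The forecast of 2.20 Å for C1-C8 was 0.04 Å too short, which counts as a hit. The second new bond stands at C4-C2 at 2.28 Å. The forecast of 2.45 Å for C4-C2 was 0.17 Å too long. For comparison, the path closes with C1-C8 at 1.56 Å at the product end of the path and C4-C2 at 1.54 Å.

How far have the bonds come at that point? Here charges are IAO charges and bond orders are Wiberg bond orders in the IAO basis, at B3LYP-D3(BJ)/def2-SVP. The forming bonds show a bond order of 0.31 for C1-C8 at the transition state and a bond order of 0.35 for C4-C2. Within the diene the same structure has a bond order of 1.32 for C5-C3, a bond order of 1.45 for C1-C5 and a bond order of 1.54 for C3-C4, and the vinyl group has a bond order of 1.54 for C8-C2. C1-C8 stands at 33% of its change in bond order, and C4-C2 stands at 35% of its change in bond order. C4-C2 and C1-C8 are about equally far along at the transition state. Along the path the bonds change in one stage, and along the path C4-C2 and C1-C8 change together. The two forming bonds have made 34% of their change in bond order on average at the transition state. The blind forecast that the transition state would be central does not hold: the transition state is early.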